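`CC(C)(C)[C:3]([S:9][CH2:2][CH:1]=[CH2:6])=[CH2:5]`

What does swapping the tert-butyl group on C3 for a difluoromethyl group do to this rearrangement?

Begin with the ring of six atoms in which the bonds change: C5, C3, S9, C2, C1 and C6, a chair at the transition state in both members. The tert-butyl member starts from `C=CCSC(=C)C(C)(C)C` and the difluoromethyl member from `C=CCSC(=C)C(F)F`; for the tert-butyl member the labelled step is `CC(C)(C)[C:3]([S:9][CH2:2][CH:1]=[CH2:6])=[CH2:5]>>CC(C)(C)[C:3](=[S:9])[CH2:5][CH2:6][CH:1]=[CH2:2]`. Around that ring, C5-C6 forms and S9-C2 breaks. C3-S9 rises to a double bond, C2-C1 rises to a double bond, C5-C3 drops to a single bond and C1-C6 drops to a single bond.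

The one change sits on C3 itself, a ring atom that keeps both of its ring neighbours. S9 stands next to it as one end of the bond that breaks, and C5 stands next to it as one end of the bond that forms.

Several questions are open. How high is the barrier in each member? How far have C5-C6 and S9-C2 come at each transition state? What charge does S9 carry there?

Take the barrier. Unless something else is named, an energy here is an electronic energy at ωB97M-V/def2-TZVP on geometries from B3LYP-D3(BJ)/def2-SVP in the gas phase, and a barrier is counted from the reactant at its lowest located minimum. In the calculation, from the tert-butyl member to the difluoromethyl member the barrier in electronic energy above the reactant at its lowest located minimum at ωB97M-V/def2-TZVP//B3LYP-D3(BJ)/def2-SVP in the gas phase goes down by 2.6 kcal/mol, from 25.9 kcal/mol to 23.3 kcal/mol. Set next to it, the barrier in electronic energy above the reactant at its lowest located minimum at B3LYP-D3(BJ)/def2-SVP in the gas phase for the difluoromethyl member, 16.9 kcal/mol, is lower than that for the tert-butyl member, 18.9 kcal/mol.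

Now look inside each transition state. The bond orders are of Wiberg's kind, in the IAO basis and the charges are IAO charges, at B3LYP-D3(BJ)/def2-SVP. Where does each one stand on the path? The transition state is central in both members.

Ask about C5-C6, the new bond at the neighbour C5, and then about S9-C2, the old bond at the neighbour S9. Side by side, the two members are about the same in the share of its change in bond order that C5-C6 has made, the share of its change in bond order that S9-C2 has made, the charge on C5, the charge on C2 and the charge on C6, all at the transition state.

Where does the step end? The products are `C=CCCC(=S)C(C)(C)C` and `C=CCCC(=S)C(F)F`, and for these two, the reaction energy in electronic energy between the separate, relaxed molecules of the two sides at ωB97M-V/def2-TZVP//B3LYP-D3(BJ)/def2-SVP in the gas phase for the tert-butyl member, -4.3 kcal/mol, is lower than that for the difluoromethyl member, -1.7 kcal/mol.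

Return now to S9, the ring atom beside C3 that carries the sulfur end of the breaking bond. The charge on S9 at the transition state of the tert-butyl member, -0.07 e, is more negative than that at the transition state of the difluoromethyl member, -0.02 e.

Does the charge on S9 go along with the barrier here?

In this pair the lower barrier in electronic energy above the reactant at its lowest located minimum at ωB97M-V/def2-TZVP//B3LYP-D3(BJ)/def2-SVP in the gas phase goes with the less negative charge on S9 at the transition state.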